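`CC(=O)Oc1ccccc1[C@@H]1CC(C)=NN1C(=O)[CH2:2][Cl:8].CNC(=O)[C@H](C[S-:6])NC(C)=O`

A: The bonds at stake are C2-S6 and C2-Cl8 in `CC(=O)Oc1ccccc1[C@@H]1CC(C)=NN1C(=O)[CH2:2][Cl:8].CNC(=O)[C@H](C[S-:6])NC(C)=O>>CNC(=O)[C@H](C[S:6][CH2:2]C(=O)N1N=C(C)C[C@H]1c1ccccc1OC(C)=O)NC(C)=O.[Cl-:8]`. C2-S6 forms and C2-Cl8 breaks.

B: What sits on the reacting atoms?

A: C2 is a methylene carbon. It bears Cl8 and a carbonyl group, and that carbonyl is an amide on one nitrogen of a five-membered ring with two nitrogens in it. S6 is the sulfur at the end of the cysteine side chain, and it carries the formal negative charge. In the products S6 is bonded to two carbons and chloride bears the negative charge.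

B: And the rest of the substrate?

A: The five-membered ring also carries a benzene ring with an ester group on it. Both keep all their bonds as drawn.

B: What do we call this step?

A: As drawn, from left to right, this step is a displacement of chloride from a chloroacetamide by a thiolate.

B: The atoms in question are S6, C2 and Cl8. How do they line up at the transition state?

A: The optimised structure has an angle S6-C2-Cl8 of 172° at the transition state.

B: How long are the two bonds there, and what do we hold those lengths against?

A: On the reactant side we have a C2-Cl8 distance of 1.82 Å at the reactant end of the path, and on the product side a C2-S6 distance of 1.80 Å at the product end of the path. The saddle point shows lengths of 2.54 Å for C2-S6 and 2.16 Å for C2-Cl8 at the transition state.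

B: Lengths are one measure. What is the other?

A: Next come bond orders: bond orders are Wiberg bond orders from GFN2-xTB and charges are GFN2-xTB charges, on the potential's geometries.

B: What are they for the two reacting bonds?

A: The saddle point carries a C2-S6 bond order of 0.34 at the transition state and a C2-Cl8 bond order of 0.51.

B: Which partner gives electrons, and which takes them up?

A: The cysteine thiolate has given up charge at the transition state, and the substrate has taken up charge at the transition state.

B: Now the energy. On what terms do we read it?

A: Here energies are given in electronic energy from OrbMol v2 in the gas phase and a barrier is counted from the complex of the two partners, unless something else is named. Trained on ωB97M-V/def2-TZVPD data, the neural network potential OrbMol v2 supplied geometries and energies; only one starting conformer was followed.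

B: How high is the step?

A: The calculation gives a barrier of 6.4 kcal/mol.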